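A forecaster who looks at `Cl/[CH:3]=[CH:4]/[CH:7]=[CH2:2].c1coc(C[CH:6]=[O:5])c1>>Cl[C@H:3]1[CH:4]=[CH:7][CH2:2][C@@H:6](Cc2ccco2)[O:5]1` would think first of the chlorinated diene as a four-atom part and the aldehyde carbonyl as a two-atom part of one new ring.

As drawn, from left to right, this step is a hetero-Diels-Alder reaction of a diene with a heterodienophile.

Partner A is `[CH2:2]=[CH:7]/[CH:4]=[CH:3]/Cl`, which bears C2, C3, C4 and C7, and partner B is `[O:5]=[CH:6]Cc1ccco1`, which bears O5 and C6. As drawn, C2 is the unsubstituted end of the diene, C3 bears the chlorine, C6 is the carbonyl carbon and O5 is the carbonyl oxygen. The drawn product holds a six-membered ring of five carbons and one oxygen, with C2-C6 and C3-O5 as its two new bonds. C7-C4 rises to a double bond, and C2-C7, C4-C3 and C6-O5 each drop to a single bond. The furan ring, on its methylene link at C6, takes part in none of these changes as drawn.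

How high should the barrier be? The forecaster reasoned that partner B had no activating group beyond its own carbonyl. The forecaster thought that the furanylmethyl arm was a spectator. The forecaster judged that the chlorine on C3 did little for the nucleophilicity of the diene end. The forecaster concluded that the two partners were poorly matched. The barrier should carry that mismatch, and it should also carry the price of bringing two molecules together.

What should the two new bonds look like on the way up? The forecaster reasoned that C6 was the electrophilic end and C2 the more nucleophilic end. C2-C6 should therefore have the clear head start. C3-O5 should stay long, with the chlorine-bearing carbon and the oxygen trailing.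

And the look of the transition state as a whole? The forecaster pictured one bond advanced and the other still open. The forecaster concluded that the transition state would be central, neither early nor product-like.

The calculation now takes over, and the level is ωB97M-V/def2-TZVP//B3LYP-D3(BJ)/def2-SVP in the gas phase, the energies are given in free energy (harmonic, 1 M) and a barrier is counted from the separated molecules, unless something else is named. The transition state it locates has a single imaginary frequency of 564i cm-1. A first figure for the climb is a barrier of 16.3 kcal/mol in electronic energy above the separated molecules at B3LYP-D3(BJ)/def2-SVP in the gas phase. The figure that counts here is a barrier of 36.5 kcal/mol in free energy (harmonic, 1 M) above the separated molecules at ωB97M-V/def2-TZVP//B3LYP-D3(BJ)/def2-SVP in the gas phase, and the blind forecast of 34.0 kcal/mol for the barrier in free energy (harmonic, 1 M) above the separated molecules at ωB97M-V/def2-TZVP//B3LYP-D3(BJ)/def2-SVP in the gas phase lies 2.5 kcal/mol under the calculated value. Next comes a reaction energy of -14.4 kcal/mol in free energy (harmonic, 1 M) between the separate, relaxed molecules of the two sides at ωB97M-V/def2-TZVP//B3LYP-D3(BJ)/def2-SVP in the gas phase.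

What does reaching the transition state cost each partner? The electronic distortion energy of partner A at B3LYP-D3(BJ)/def2-SVP in the gas phase, 25.3 kcal/mol, is larger than that of partner B, 17.8 kcal/mol. Set against these stands an electronic interaction energy of -26.9 kcal/mol between the two distorted partners at the transition state at B3LYP-D3(BJ)/def2-SVP in the gas phase.

Which pair of frontier orbitals stands closest? The gap from the HOMO of partner B to the LUMO of partner A at B3LYP-D3(BJ)/def2-SVP, 5.0 eV, is smaller than the gap from the HOMO of partner A to the LUMO of partner B at B3LYP-D3(BJ)/def2-SVP, 5.5 eV.

How long are the two new bonds at the top of the climb? The optimised structure has a C2-C6 distance of 1.93 Å at the transition state; the forecast of 2.05 Å for C2-C6 is 0.12 Å longer than the calculated value and counts as a hit. For the carbon-oxygen contact, the structure shows a C3-O5 distance of 2.15 Å. The forecast of 2.40 Å for C3-O5 is 0.25 Å longer than the calculated value. The path ends with a C2-C6 distance of 1.53 Å at the product end of the path and a C3-O5 distance of 1.36 Å. In the imaginary mode, C2-C6 makes up 79% of the stretching of the two forming bonds in the imaginary mode, and C3-O5 makes up 21% of the stretching of the two forming bonds in the imaginary mode.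

Two terms need fixing for what comes now: by bond order is meant the Wiberg bond order in the IAO basis, by charge the IAO charge, at B3LYP-D3(BJ)/def2-SVP. How much charge has moved between the partners? Partner A has given up 0.23 e of charge at the transition state, and partner B has taken up 0.23 e of charge at the transition state.

How far have the bonds come, then? The structure carries C2-C6 with a bond order of 0.53 at the transition state and C3-O5 with a bond order of 0.29. C2-C6 has covered 53% of the way to its product bond order, and C3-O5 has covered 26% of the way to its product bond order. On average the two forming bonds stand at 39% of their change in bond order. The blind forecast that the transition state would be central does not hold: this is an early transition state.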